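We begin at the methoxy end of this drawing: `COc1ccc(OC[C@@H:2]2c3occc3C[CH2:1][N:3]2[C:7]([c:5]2cc(Cl)cc[cH:4]2)=[O:6])cc1` From the methoxy group we cross a benzene ring to the oxygen at its para position, then step through a methylene group and land on C2. C2 sits in a ring with C1 and N3, and that ring shares an edge with a furan; C2 is bonded to the furan carbon next to the furan oxygen. C1 is a methylene carbon, and it and C2 are the two ring neighbours of N3. The third bond from N3 goes to C7, the carbonyl carbon, which holds O6 and C5. C5 belongs to a second benzene ring, with a chlorine meta to it and C4 at an ortho position. C7-N3 is the bond we watch.

No bond forms or breaks: this is a rotation about the bond from carbon to nitrogen of a tertiary amide.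

The drawing leaves several things open, and we put them on the board. Which neighbour of N3 faces O6 at each end? Does the nitrogen fold as the bond turns? Does the chlorinated ring stay where it is? How tall is the climb, and where does the finish lie against the outset?

Both geometries and energies were produced by the neural network potential OrbMol v2.

At the outset C2 stands on the side of O6, and at the finish C1 does. The torsion angle O6-C7-N3-C1 reads 47° at the top, against about 130° at the outset and about 10° at the finish. The dihedral angle O6-C7-N3-C2 runs from about -10° at the outset to -77° at the top and to about -125° at the finish. At the top both groups on N3 lean toward O6, one on each face of the carbonyl plane. C7-N3 runs from 1.39 Å through 1.44 Å at the top to 1.40 Å. The sum of the three bond angles at N3 goes from 348° at the outset to about 330° at the top and to 344° at the finish. C7-O6 is 1.21 Å at all three points. C7-C5 goes from 1.50 Å through 1.49 Å at the top to 1.50 Å. C7-C5 turns as well on the way. At the top the departure from flat about C7-C5 comes to about 5°; it is about 30° at the outset and about 40° at the finish.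

The potential imitates ωB97M-V/def2-TZVPD.

Now we write the energies beside the shapes.

Barriers count from the starting form, in gas-phase electronic energy.

The profile holds a climb of 4.8 kcal/mol to the saddle point and a return barrier of 1.7 kcal/mol.

The path began from a single starting conformer.

Counted from the start, the final form is 3.1 kcal/mol higher.

Just one of the two ways over the top was followed.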